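A: How far has the one new bond come at the top of this step?

B: Show me the structures.

A: `Fc1cc(F)cc(/[CH:10]=[CH:6]/[CH:11]=[CH:8]\[CH:3]=[CH:5]/[CH:9]=[CH2:4])c1>>Fc1cc(F)cc([C@@H:10]2[CH2:4]\[CH:9]=[CH:5]/[CH:3]=[CH:8]\[CH:11]=[CH:6]/2)c1`

B: Which bonds have to change?

A: C4, the methylene end of the chain, joins C10 at the other end, so C4-C10 forms. The product is drawn with an eight-membered ring. C4-C9, C5-C3, C8-C11 and C6-C10 drop to a single bond, while C9-C5, C3-C8 and C11-C6 rise to a double bond.

B: What sits on the two reacting atoms?

A: C10 carries the phenyl ring with its two fluorines, and C4 carries hydrogens alone.

B: And what class of step is it?

A: The step drawn here, read from left to right, is an 8 pi electrocyclic ring closure of an octatetraene. The barrier is counted from the lowest conformer of the tetraene; the reactant end of the computed path is a coiled form of the chain that lies above that conformer, so a height counted from that end is smaller and is not the barrier of the reaction.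

B: Take me to the saddle point. How long is the new bond there?

A: The optimised structure has C4-C10 measuring 2.27 Å at the transition state, against C4-C10 measuring 1.54 Å at the product end of the path. Charges are IAO charges and bond orders are Wiberg bond orders in the IAO basis, at B3LYP-D3(BJ)/def2-SVP. The calculation finds a C4-C10 bond order of 0.33 at the transition state, and C4-C10 stands at 30% of its change in bond order.

B: Where does that put the saddle point between the open chain and the ring?

A: The saddle point is early.

B: What about the bonds flanking the two reacting atoms?

A: The saddle point carries a C4-C9 bond order of 1.50 at the transition state beside a C6-C10 bond order of 1.41.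

B: And inside the chain?

A: There the structure has a C9-C5 bond order of 1.38, a C3-C8 bond order of 1.39 and a C11-C6 bond order of 1.41.

B: Does either end of the new bond gather charge on the way up?

A: The open chain has C4 with a charge of -0.25 e at the reactant end of the path and C10 with a charge of -0.11 e. The saddle point has C4 with a charge of -0.24 e at the transition state and C10 with a charge of -0.10 e.

B: How high is the climb, and where does the step end?

A: Here the level is ωB97M-V/def2-TZVP//B3LYP-D3(BJ)/def2-SVP in the gas phase, energies are told in electronic energy and a barrier is measured from the reactant at its lowest located minimum, save where something else is named. The climb comes out as a 15.9 kcal/mol barrier in electronic energy above the reactant at its lowest located minimum at ωB97M-V/def2-TZVP//B3LYP-D3(BJ)/def2-SVP in the gas phase. The closed ring stands at a -11.2 kcal/mol reaction energy in electronic energy between the reactant and the product, each at its lowest located minimum at ωB97M-V/def2-TZVP//B3LYP-D3(BJ)/def2-SVP in the gas phase.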